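Which bonds have to be made and which broken in `C=C[C:8](C(=O)OC)=[N+:5]=[N-:6].C[C:4]#[C:1]C(F)(F)F>>C=C[C@@:8]1(C(=O)OC)[N:5]=[N:6][C:1](C(F)(F)F)=[C:4]1C`? C8-C4 and N6-C1 are the two new bonds, and no bond breaks outright. C8-N5 drops to a single bond, and C4-C1, drawn as a triple bond in `C[C:4]#[C:1]C(F)(F)F`, stands as a double bond in the product. That product holds a ring of five atoms: C8, N5, N6, C1 and C4. C8 carries the vinyl group and the ester group, C1 the trifluoromethyl group and C4 the methyl group. As drawn, from left to right, this step is a 1,3-dipolar cycloaddition of a diazo compound to an alkyne.

At which level were the structures found? The saddle point and the minima on both sides were optimised at B3LYP-D3(BJ)/def2-SVP, and every other level here is a single point on those geometries. In the optimised saddle point the reacting atoms form a ring of five atoms, and the ester carbonyl group is s-trans to the C8-N5 bond.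

How high is the barrier at the geometry's own level, and what is the reaction energy? Unless something else is named, barriers are counted from the separated molecules and given in electronic energy, in the gas phase, at B3LYP-D3(BJ)/def2-SVP. The calculation gives a barrier of 13.6 kcal/mol above the separated molecules, in electronic energy at B3LYP-D3(BJ)/def2-SVP in the gas phase. For the two sides of the reaction it gives a reaction energy of -40.1 kcal/mol between the separate, relaxed molecules of the two sides, in electronic energy at B3LYP-D3(BJ)/def2-SVP in the gas phase.

The next level keeps the basis set and changes the functional. What does PBE0-D3(BJ)/def2-SVP give? The saddle point now carries a barrier of 13.2 kcal/mol above the separated molecules, in electronic energy at PBE0-D3(BJ)/def2-SVP//B3LYP-D3(BJ)/def2-SVP in the gas phase. The two sides stand at a reaction energy of -48.3 kcal/mol between the separate, relaxed molecules of the two sides, in electronic energy at PBE0-D3(BJ)/def2-SVP//B3LYP-D3(BJ)/def2-SVP in the gas phase. How large is the shift in the barrier? Going from B3LYP-D3(BJ)/def2-SVP to PBE0-D3(BJ)/def2-SVP//B3LYP-D3(BJ)/def2-SVP, in electronic energy in the gas phase, moves the barrier, counted from the separated molecules, by 0.4 kcal/mol: the two values count as about the same.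

A further functional on the same basis set comes with ωB97X-D/def2-SVP. What are its two numbers? On those geometries the calculation yields a barrier of 17.2 kcal/mol above the separated molecules, in electronic energy at ωB97X-D/def2-SVP//B3LYP-D3(BJ)/def2-SVP in the gas phase. For the two sides it yields a reaction energy of -46.9 kcal/mol between the separate, relaxed molecules of the two sides, in electronic energy at ωB97X-D/def2-SVP//B3LYP-D3(BJ)/def2-SVP in the gas phase. And the shift? Going from B3LYP-D3(BJ)/def2-SVP to ωB97X-D/def2-SVP//B3LYP-D3(BJ)/def2-SVP, in electronic energy in the gas phase, raises the barrier, counted from the separated molecules, by 3.6 kcal/mol.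

What comes out with B3LYP/6-31G(d), which has another basis set? The saddle point here carries a barrier of 21.3 kcal/mol above the separated molecules, in electronic energy at B3LYP/6-31G(d)//B3LYP-D3(BJ)/def2-SVP in the gas phase. The two sides come to a reaction energy of -34.1 kcal/mol between the separate, relaxed molecules of the two sides, in electronic energy at B3LYP/6-31G(d)//B3LYP-D3(BJ)/def2-SVP in the gas phase. One shift remains to be asked for, the one against the level of the geometry. Going from B3LYP-D3(BJ)/def2-SVP to B3LYP/6-31G(d)//B3LYP-D3(BJ)/def2-SVP, in electronic energy in the gas phase, raises the barrier, counted from the separated molecules, by 7.7 kcal/mol.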